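The step `C[C:9]#[N+:3][S-:5].FC(F)(F)[C:7]#[CH:2]>>C[c:9]1[n:3][s:5][cH:2][c:7]1C(F)(F)F` has two bonds to make, C9-C7 and S5-C2, and none to break outright. One partner is a nitrile sulfide, `C[C:9]#[N+:3][S-:5]`: a methyl group on C9, a triple bond from C9 to N3 and a single bond from N3 to S5, with a formal positive charge on N3 and a formal negative charge on S5. The other partner is an alkyne, `[CH:2]#[C:7]C(F)(F)F`: a triple bond between C7 and C2, with the trifluoromethyl group on C7 and a hydrogen on C2. The chain C9, N3, S5 has two ends, and the alkyne has two carbons. Each new bond joins one end of the chain to one of these carbons: C9 takes C7, the carbon with the trifluoromethyl group, and S5 takes C2, the carbon with the hydrogen. The product `C[c:9]1[n:3][s:5][cH:2][c:7]1C(F)(F)F` is an isothiazole, a five-membered ring of three carbons, one nitrogen and one sulfur. Walking round that ring gives C9, N3, S5, C2, C7 and back to C9, so S5 lies between N3 and C2, and C7 lies between C2 and C9. The triple bonds C9-N3 and C7-C2 stay as links between the same atoms, and each ends as a ring bond of the product. The methyl group and the trifluoromethyl group stand outside the ring, on the neighbouring ring carbons C9 and C7, and C2 keeps its hydrogen. Neither of the two formal charges is left in the drawn product, and every atom of both reactants reappears in it. How high is the saddle point between the two partners and this ring?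

Each number in a solvent rests on single points at the gas-phase geometries, in electronic energy at B3LYP-D3(BJ)/def2-SVP, and is set against the gas phase; the barrier is counted from the complex of the two partners; up to 0.5 kcal/mol counts as about the same. For this step the calculation finds a barrier of 9.6 kcal/mol in the gas phase. Acetonitrile raises the barrier by 1.3 kcal/mol in the conductor-like model and raises it by 1.5 kcal/mol in SMD. Toluene raises the barrier by 0.6 kcal/mol in the conductor-like model and raises it by 1.0 kcal/mol in SMD. In the conductor-like model the barrier comes out 0.7 kcal/mol higher in acetonitrile than in toluene. Charges are IAO charges. The labelled atoms are C9, N3 and S5 of the nitrile sulfide and C7 and C2 of the alkyne: C9-C7 and S5-C2 form at them, and C9-N3 and C7-C2, triple as drawn in the reactants, become ring bonds. The labelled atoms bear about as much charge, whatever its sign, at the transition state as at the reactant end of the path. In every 100 steps computed alike whose labelled atoms bear about as much charge, signs aside, at the transition state, acetonitrile in the conductor-like model lowers the barrier in 51, raises it in 16 and leaves it about the same in 33: this step belongs to the 16 with the higher barrier; in SMD acetonitrile raises this step's barrier.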